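On the nitrone `C/[CH:4]=[N+:6](/C)[O-:7]`, C4 carries a methyl group and one hydrogen, and its neighbour across the double bond, N6, carries a methyl group and the oxygen O7; the formal positive charge stands on N6 and the formal negative charge on O7. On the alkene `C[C:2]([N+](=O)[O-])=[CH2:8]`, C2 carries a methyl group and a nitro group, and its neighbour across the double bond, C8, is a methylene end with two hydrogens. The whole step reads `C/[CH:4]=[N+:6](/C)[O-:7].C[C:2]([N+](=O)[O-])=[CH2:8]>>C[C@H:4]1[N:6](C)[O:7][CH2:8][C@@:2]1(C)[N+](=O)[O-]`. The step drawn here, read from left to right, is a 1,3-dipolar cycloaddition of a nitrone to an alkene.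

Two bonds form between the two molecules. C4-C2 joins the methyl-bearing carbon of the nitrone to the alkene carbon that holds the nitro group, and O7-C8 joins the nitrone oxygen to the methylene end. The chain C4, N6, O7 thus meets the alkene at both of its ends, with C4 on C2 and O7 on C8. C4-N6 drops to a single bond, and C2-C8 drops to a single bond. At the transition state, which is exo, the reacting atoms form a ring of five atoms.

The product `C[C@H:4]1[N:6](C)[O:7][CH2:8][C@@:2]1(C)[N+](=O)[O-]` contains a new saturated five-membered ring of three carbons, one nitrogen and one oxygen, and no formal charge remains on N6 or O7. C4 now bears its methyl group and its hydrogen as a ring carbon, N6 its methyl group as a ring nitrogen, and C2 both the methyl and the nitro group on a ring carbon with no hydrogen.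

Barriers from the separated molecules, in electronic energy, in the gas phase, on geometries optimised at B3LYP-D3(BJ)/def2-SVP. +0.2 kcal/mol: by so much this step's barrier moves from M06-2X/def2-TZVP, 11.3 kcal/mol, to ωB97M-V/def2-TZVP, 11.5 kcal/mol. The class's own record, 299 steps computed alike: a median move of -0.7 kcal/mol, eight of ten from -1.3 kcal/mol to -0.2 kcal/mol: this step lies over the upper end of that span. A next step of this class computed alike: its barrier at M06-2X/def2-TZVP plus the class's median, give or take 0.6 kcal/mol, is what to expect at ωB97M-V/def2-TZVP: it held in eight of ten or more of these steps. On this step itself 11.3 kcal/mol with the median added gives 10.6 kcal/mol, 0.9 kcal/mol from the 11.5 kcal/mol at ωB97M-V/def2-TZVP: outside that allowance.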